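Take the drawing and read off which groups sit on the reacting atoms: `CC(=O)[N-:3]/[N+:2](C)=[N:9]/C.C=CC[CH:5]=[CH2:8]>>C=CC[C@@H:5]1[N:3](C(C)=O)[N:2](C)[N:9](C)[CH2:8]1`. The step drawn here, read from left to right, is a 1,3-dipolar cycloaddition of an azimine to an alkene. What does the azimine, `C/[N:9]=[N+:2](\C)[N-:3]C(C)=O`, carry? You have a chain of three nitrogens. At one end stands N3, which bears an acetyl group and, as drawn, the negative charge. In the middle stands N2, with a methyl group and the positive charge. At the other end stands N9, with a methyl group of its own and a double bond to N2. Now the alkene, `C=CC[CH:5]=[CH2:8]`. It is a chain of five carbons with a double bond at each end, and one of those double bonds reacts. Its terminal carbon, C8, is a methylene end with two hydrogens. Its inner carbon, C5, bears one hydrogen and an allyl group, which is a methylene linked to the second double bond. Which bonds must change? The two ends of the nitrogen chain pair with the two ends of the reacting double bond: N9 with C8, and N3 with C5. N9-C8 forms and N3-C5 forms in the same step. N9-N2 drops to a single bond, and C8-C5 drops to a single bond. What is new in the product? It holds a five-membered ring of three nitrogens and two carbons, neutral as drawn. The three nitrogens keep their acetyl and methyl groups, C8 is now a ring methylene, and C5 is a stereocentre bearing the allyl group, whose double bond stays as it was. The geometries come from B3LYP-D3(BJ)/def2-SVP; the barriers, electronic energies in the gas phase, count from the separated molecules. The barrier of this step: 12.1 kcal/mol at M06-2X/def2-TZVP; 11.8 kcal/mol at ωB97M-V/def2-TZVP; the move, -0.3 kcal/mol. Among the 162 steps of its class computed alike the median move is -0.6 kcal/mol; between -1.4 kcal/mol and +0.2 kcal/mol lie eight of ten: this step lies inside that span. What to allow for on a next step of this class computed alike: 0.8 kcal/mol around the barrier at M06-2X/def2-TZVP with the class's median added, as in eight of ten or more of these steps. For this step the sum is 11.5 kcal/mol and the barrier at ωB97M-V/def2-TZVP 11.8 kcal/mol: 0.3 kcal/mol apart, within the allowance; with nothing added the two barriers lie 0.3 kcal/mol apart; this step is one of the 162 steps counted.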